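Which bonds have to be made and broken here? Read them off the drawing: `C[Se@@:8](=[O:1])[C@:6]1(c2ccccc2)CCC[CH2:9]1>>C[Se:8][OH:1].c1ccc([C:6]2=[CH:9]CCC2)cc1`. As drawn, from left to right, this step is a selenoxide syn elimination. You have one molecule on the left; H9-O1 has to form, and H9-C9 and C6-Se8 have to break. What is that molecule? Se8 carries a methyl group, a double bond to O1 and a single bond to C6. And C6? It is a carbon of a saturated five-membered carbocycle, and besides Se8 it bears a phenyl group. Its ring neighbour C9 is a methylene carbon, and H9 is one of the two hydrogens on C9. What do you get on the right? Two molecules. One is `C[Se:8][OH:1]`, where Se8 now has a single bond to O1, and O1 bears the former H9. The other is `[CH:9]1=[C:6](c2ccccc2)CCC1`, a cyclopentene in which C9-C6 rises to a double bond; C6 now bears the phenyl group as its only substituent outside the ring, and C9 bears one hydrogen. Both barriers are electronic energies in the gas phase, counted from the reactant at its lowest located minimum, on geometries from B3LYP-D3(BJ)/def2-SVP. At B3LYP/def2-SVP this step's barrier is 11.6 kcal/mol, at B3LYP-D3(BJ)/def2-SVP 13.7 kcal/mol: a move by +2.1 kcal/mol. The class's own record, 67 steps computed alike: a median move of +0.7 kcal/mol, eight of ten from +0.1 kcal/mol to +1.1 kcal/mol: this step lies over the upper end of that span. The barrier at B3LYP-D3(BJ)/def2-SVP of a next step computed alike is estimated by its barrier at B3LYP/def2-SVP with the class's median added, give or take 0.6 kcal/mol: eight of ten or more of the counted steps lay inside. Taken as it is, this step's barrier at B3LYP/def2-SVP misses the one at B3LYP-D3(BJ)/def2-SVP by 2.1 kcal/mol; once the median is added the distance is 1.4 kcal/mol (the sum: 12.3 kcal/mol): outside the allowance. None of the 67 steps counted is this step. With the geometries unchanged, a better level, ωB97M-V/def2-TZVP, gives this step a barrier of 24.1 kcal/mol.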